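The reactant `[H]/N=[C:2]1/[N:3]=[C:5](OC)C[O:9]1` is a ring of five atoms. C2 carries an imino group outside the ring and is bonded within the ring to N3 and to O9. C5 is the next ring atom beyond N3; it bears a methoxy group and is joined to the ring methylene, which in turn is joined to O9. In the product `CO[C:5]1([N:3]=[C:2]=N)C[O:9]1` the oxygen O9, the methylene carbon and C5 make up a ring of three atoms, and C5 now holds the methoxy group and a chain made of N3, C2 and the former imino nitrogen.

Which bonds must change? C2-O9 breaks and C5-O9 forms. C5-N3 drops to a single bond, and C2-N3 rises to a double bond. The whole change, with labels, is `[H]/N=[C:2]1/[N:3]=[C:5](OC)C[O:9]1>>CO[C:5]1([N:3]=[C:2]=N)C[O:9]1`. The reacting atoms C2, N3, C5 and O9 form a ring of four atoms at the transition state.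

What would one expect from the structures alone? The forecaster reasoned that C2, placed between two nitrogens, could share out the positive charge left when the oxygen departs, so that giving up C2-O9 should cost little. It thought that C5, with its methoxy group and ring nitrogen, would accept a new oxygen only reluctantly. The forecaster concluded that the breaking bond would change before the forming one, and that the ring would swing open toward a charge-separated region before O9 closes onto C5, giving a path in two stages. The forecaster judged that the product should lie well above the reactant, and it inferred that the transition state would be late. The barrier was expected to be very high.

Where do the atoms stand near the reactant end of the path? Two conventions come beforehand: the level is B3LYP-D3(BJ)/def2-SVP in the gas phase and the energies are given in electronic energy, unless something else is named; a barrier is counted from the minimum at the reactant end of the path, and the bond orders are of Wiberg's kind, in the IAO basis. With the two bonds of O9 as the thing to look at, at 3% of the stretch of the path in which the bonds change the electronic energy at B3LYP-D3(BJ)/def2-SVP in the gas phase is 24.7 kcal/mol above the minimum at the reactant end of the path, with C5-O9 at 2.19 Å (bond order 0.03), C2-O9 at 1.56 Å (0.84).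

Where do the same two bonds stand near the product end? There, at 98% of that stretch the energy is 46.3 kcal/mol, with C5-O9 at 1.54 Å (bond order 0.80), C2-O9 at 2.52 Å (0.02).

In what sequence do the two bonds of O9 change? C2-O9 is half changed at 30% of the stretch of the path in which the bonds change, and C5-O9 is half changed at 70% of that stretch. As to the sequence, the blind forecast that C2-O9 would change before C5-O9 along the path holds: along the path C2-O9 changes before C5-O9.

Does the path divide into parts? The forecast that the path would run in two stages does not hold: the path has a single stage.

Where does the transition state lie? In the calculation the transition state comes at 59% of the stretch of the path in which the bonds change, and at the transition state, C2-O9 is further along than C5-O9. On its position, the blind forecast that the transition state would be late holds: judged by how far the bond changes have come, the transition state is late.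

How high is the top of the path? The calculation gives a barrier of 60.6 kcal/mol in electronic energy above the minimum at the reactant end of the path at B3LYP-D3(BJ)/def2-SVP in the gas phase. Single-point energies on the same geometries yield a barrier of 64.6 kcal/mol in electronic energy above the minimum at the reactant end of the path at ωB97M-V/def2-TZVP//B3LYP-D3(BJ)/def2-SVP in the gas phase. For the height, the blind forecast of 48.0 kcal/mol for the barrier in electronic energy above the minimum at the reactant end of the path at B3LYP-D3(BJ)/def2-SVP in the gas phase came out 12.6 kcal/mol too low.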